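`O=[N+]([O-])c1ccc([S-:4])cc1.Fc1ccc([CH2:8][Br:9])cc1`

How high is the barrier for this step, and what does that number stand for?

Let us start with what the drawing shows, before any number. One molecule is an aromatic ring with a nitro group on one carbon and, on the carbon opposite, the sulfur S4, which carries the negative charge. The other molecule is a second aromatic ring with a fluorine on one carbon and, on the carbon opposite, the methylene carbon C8, which holds the bromine Br9. With labels on the reacting atoms, the reaction is `O=[N+]([O-])c1ccc([S-:4])cc1.Fc1ccc([CH2:8][Br:9])cc1>>O=[N+]([O-])c1ccc([S:4][CH2:8]c2ccc(F)cc2)cc1.[Br-:9]`. Comparing the two sides, S4-C8 forms and C8-Br9 breaks. The negative charge stands on S4 on the left and on Br9 on the right. As drawn, from left to right, this step is a bimolecular nucleophilic substitution of an alkyl halide by an anion.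

What could be said from the drawing alone? From the structures one would expect a thiolate attacking a benzylic bromide to be fast in a polar medium. The forecaster reasoned that the nitro group would leave the sulfur less nucleophilic. It expected that effect to put the barrier above that of a plain thiolate. The forecaster argued that the step should release energy. It reasoned that a strong sulfur-carbon bond should replace a weaker carbon-bromine bond. It expected the charge to move from sulfur onto a well solvated bromide. It thought a continuum solvent would temper that release of energy.

Now for the calculation. One saddle point can carry several numbers, all of them correct, so a barrier needs its terms fixed. Unless something else is named, an energy here is an electronic energy at ωB97M-V/def2-TZVP on geometries from B3LYP-D3(BJ)/ma-def2-SVP (with p functions on hydrogen) in a conductor-like polarizable continuum model of acetonitrile and a barrier is counted from the separated molecules; the geometries were optimised in that medium too. On those terms the step has a barrier of 9.5 kcal/mol at ωB97M-V/def2-TZVP//B3LYP-D3(BJ)/ma-def2-SVP (with p functions on hydrogen) in a conductor-like polarizable continuum model of acetonitrile, in electronic energy, above the separated molecules. As for the height of the climb, the blind forecast of 11.0 kcal/mol for the barrier in electronic energy above the separated molecules at ωB97M-V/def2-TZVP//B3LYP-D3(BJ)/ma-def2-SVP (with p functions on hydrogen) in a conductor-like polarizable continuum model of acetonitrile lies 1.5 kcal/mol over the calculated value and counts as a hit.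

The same saddle point can also be priced by other methods. Keeping the structures of the saddle point and of the minima on both sides as B3LYP-D3(BJ)/ma-def2-SVP (with p functions on hydrogen) gave them, the barrier in electronic energy above the separated molecules in a conductor-like polarizable continuum model of acetonitrile is 3.5 kcal/mol at B3LYP-D3(BJ)/ma-def2-SVP (with p functions on hydrogen), 3.5 kcal/mol at B3LYP-D3(BJ)/def2-TZVP, 9.8 kcal/mol at M06-2X/def2-TZVP, 10.7 kcal/mol at ωB97X-D/def2-TZVP and 9.5 kcal/mol at ωB97M-V/def2-TZVP.

The surroundings are the last setting to vary. The barrier, counted from the separated molecules, rises by 7.5 kcal/mol on the way from the gas phase into a conductor-like polarizable continuum model of dichloromethane, at B3LYP-D3(BJ)/ma-def2-SVP (with p functions on hydrogen), both on the geometries optimised in a conductor-like polarizable continuum model of acetonitrile, in electronic energy. Then, the barrier, counted from the separated molecules, rises by 8.2 kcal/mol on the way from the gas phase into a conductor-like polarizable continuum model of acetonitrile, at B3LYP-D3(BJ)/ma-def2-SVP (with p functions on hydrogen), both on the geometries optimised in a conductor-like polarizable continuum model of acetonitrile, in electronic energy. And then, the barrier, counted from the separated molecules, rises by 8.4 kcal/mol on the way from the gas phase into a conductor-like polarizable continuum model of water, at B3LYP-D3(BJ)/ma-def2-SVP (with p functions on hydrogen), both on the geometries optimised in a conductor-like polarizable continuum model of acetonitrile, in electronic energy.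

Where does the step lead? Its products are `O=[N+]([O-])c1ccc(SCc2ccc(F)cc2)cc1` and `[Br-]`. The step has a reaction energy of -17.5 kcal/mol at B3LYP-D3(BJ)/ma-def2-SVP (with p functions on hydrogen) in a conductor-like polarizable continuum model of acetonitrile, in electronic energy, between the minima at the two ends of the path. It also has a reaction energy of -22.5 kcal/mol at ωB97M-V/def2-TZVP//B3LYP-D3(BJ)/ma-def2-SVP (with p functions on hydrogen) in a conductor-like polarizable continuum model of acetonitrile, in electronic energy, between the minima at the two ends of the path. The same step shows a reaction energy of -27.0 kcal/mol at ωB97M-V/def2-TZVP//B3LYP-D3(BJ)/ma-def2-SVP (with p functions on hydrogen) in a conductor-like polarizable continuum model of acetonitrile, in electronic energy, between the separate, relaxed molecules of the two sides. The blind forecast of -21.0 kcal/mol for the reaction energy in electronic energy between the separate, relaxed molecules of the two sides at ωB97M-V/def2-TZVP//B3LYP-D3(BJ)/ma-def2-SVP (with p functions on hydrogen) in a conductor-like polarizable continuum model of acetonitrile lies 6.0 kcal/mol over the calculated value.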